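The bonds to make and to break come straight off the drawing: `[N-:2]=[N+:9]=[O:8].CC(=O)[C:6](C)=[CH2:5]>>CC(=O)[C@@:6]1(C)[O:8][N:9]=[N:2][CH2:5]1`. As drawn, from left to right, this step is a 1,3-dipolar cycloaddition of nitrous oxide to an alkene. O8-C6 and N2-C5 are the two new bonds, and no bond breaks outright. O8-N9 drops to a single bond, and C6-C5 drops to a single bond. On the left stands nitrous oxide, `[N-:2]=[N+:9]=[O:8]`, a chain of three atoms, N2, N9 and O8, with a negative formal charge on N2 and a positive one on N9. Its partner, `[CH2:5]=[C:6](C)C(C)=O`, is a ketone with a carbon-carbon double bond next to the carbonyl group: C5 is a terminal methylene carrying two hydrogens, and C6 carries a methyl group and the acetyl group. On the right stands one neutral molecule, `CC(=O)[C@:6]1(C)[CH2:5][N:2]=[N:9][O:8]1`, a ring of five atoms, C6, O8, N9, N2 and C5, with a double bond between N9 and N2. C6 is a stereocentre in this ring, drawn as one mirror form. The energies are electronic, in the gas phase; by reaction energy is meant the difference between the separate, relaxed molecules of the two sides; the geometries come from B3LYP-D3(BJ)/def2-SVP and stay the same at both levels. From B3LYP-D3(BJ)/def2-SVP to B3LYP-D3(BJ)/def2-TZVP this step's reaction energy goes from -6.3 kcal/mol to -2.4 kcal/mol: a shift of +3.9 kcal/mol. For this class (284 counted steps), the median shift is +4.0 kcal/mol, with eight of ten between +3.4 kcal/mol and +4.7 kcal/mol; among those counted, this step lies inside that span. With a further step of this class in hand, add 4.0 kcal/mol to its reaction energy at B3LYP-D3(BJ)/def2-SVP to estimate the one at B3LYP-D3(BJ)/def2-TZVP, give or take 0.7 kcal/mol, that span's farthest reach from its median; it is the shift's spread that the margin measures: how near either level comes to the true value is another matter. On this step: -6.3 kcal/mol plus 4.0 kcal/mol gives -2.3 kcal/mol, where B3LYP-D3(BJ)/def2-TZVP gives -2.4 kcal/mol, 0.1 kcal/mol away, inside the margin; taken over unchanged, the value at B3LYP-D3(BJ)/def2-SVP would lie 3.9 kcal/mol from the one at B3LYP-D3(BJ)/def2-TZVP.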